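How far along its path does the saddle point of this sulfine step lie, and does the step go with its class?

Start with what the drawing shows around the reacting atoms: `C[C:6](C)=[S+:9][O-:8].COC(C[C:4]#[CH:3])OC>>COC(C[C:4]1=[CH:3][C:6](C)(C)[S:9][O:8]1)OC`. In the left partner, C6 carries two methyl groups and has a double bond to S9. S9 bears a formal positive charge and is bonded to O8, which bears a formal negative charge. Those two methyl groups are the only substituents on the carbon end of this unit. In the right partner, C3 is the terminal carbon of the triple bond and carries one hydrogen. C4, the inner carbon of that triple bond, carries a methylene group. The methylene group is bonded to a carbon that holds one hydrogen and two methoxy groups. Those methoxy groups sit on that carbon, two bonds away from C4, and their oxygens are bystanders in the drawing.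

The step drawn here, read from left to right, is a 1,3-dipolar cycloaddition of a sulfine (a thiocarbonyl oxide) to an alkyne.

Now read the labels across the arrow. Two bonds form in the same step: C6-C3 and O8-C4. The carbon that carries the two methyl groups joins the terminal alkyne carbon, the one with the hydrogen. The oxygen joins the inner alkyne carbon, the one with the methylene group. C6-S9 drops to a single bond. C3-C4 goes from the triple bond of the alkyne to the double bond of the product. S9 and O8 stay joined in the drawing, and the product shows neither of their formal charges. No bond is drawn as broken.

The product is `COC(C[C:4]1=[CH:3][C:6](C)(C)[S:9][O:8]1)OC`. Its ring runs from C4 to O8, on to S9, on to C6, on to C3 and back to C4. In it, C6 has four single bonds: to its two methyl groups, to S9 and to C3. C3 still carries its hydrogen, and C4 now carries O8 along with the methylene group and the chain that ends in the two methoxy groups. In the calculation, the reacting atoms at the saddle point form a ring of five atoms, and a path was followed from that point down to both ends.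

At B3LYP-D3(BJ)/def2-SVP in the gas phase: electronic energies, counted from the complex of the two partners; a bond's progress is the share made of its change in Wiberg bond order between the path's two ends. The step has a barrier of 20.5 kcal/mol and a reaction energy of -51.6 kcal/mol. At the saddle point C6-C3 measures 2.12 Å (bond order 0.39) and O8-C4 measures 2.28 Å (bond order 0.25). On the mean the two forming bonds have come 31% of their way at the saddle point; the 405 steps of its class computed alike show a median of 30%, eight of ten between 28% and 31%: this step lies at the upper edge of that span, within a point of its end. Up to a reaction energy of -57.5 kcal/mol, their median, these steps make up the more downhill half, with saddle points at a median of 29%; the other half at 30%: within a point of each other: in this class the two halves do not part; this step is of the less downhill half. The 87 classes computed alike, cut in three by their median reaction energies: in the most downhill third (-107.9 kcal/mol to -31.5 kcal/mol) the classes' saddle points lie at a median of 27%, in the middle third at 39%, in the third at the uphill end (-9.5 kcal/mol to +39.7 kcal/mol) at 51%; this step's class, at -57.5 kcal/mol, is of the first third; for related steps textbooks know this direction, the more downhill the earlier the saddle point, as the Hammond postulate. A next step of this step's class has 2 points to allow for around the class's median: eight of ten or more of its steps keep within that. A basis as small as def2-SVP describes oxidised sulfur poorly. On the same geometries the more reliable ωB97M-V/def2-TZVP gives this step a barrier of 27.7 kcal/mol and a reaction energy of -43.6 kcal/mol. At ωB97M-V/def2-TZVP the median reaction energy for this step's class would be about -50 kcal/mol in place of -57.5 kcal/mol.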